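`Cl[C:6]#[N+:8][N-:7]c1ccccc1.C[C:5](CO)=[CH2:4]`

What does exchanging one methyl group of the alkene for a hydroxymethyl group do to its ring-forming reaction with `Cl[C:6]#[N+:8][N-:7]c1ccccc1`?

Both reactions share this partner, in which C6 carries the chlorine, N8 stands between C6 and N7, and N7 carries the phenyl ring. Both alkenes have a methylene end, C4, and a carbon C5 that bears one methyl group. In both reactions C6-C4 and N7-C5 form in the same step, closing a five-membered ring of C4, C5, N7, N8 and C6. C4-C5, double in the alkene, drops to a single bond, and C6-N8, drawn triple in the partner, is drawn double in the product ring. With labels, the reaction of the hydroxymethyl member is `Cl[C:6]#[N+:8][N-:7]c1ccccc1.C[C:5](CO)=[CH2:4]>>C[C@:5]1(CO)[N:7](c2ccccc2)[N:8]=[C:6](Cl)[CH2:4]1`, and that of the methyl member is `Cl[C:6]#[N+:8][N-:7]c1ccccc1.C[C:5](C)=[CH2:4]>>C[C:5]1(C)[N:7](c2ccccc2)[N:8]=[C:6](Cl)[CH2:4]1`.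

The one difference is the second group on C5: a hydroxymethyl group in `[CH2:4]=[C:5](C)CO`, a methyl group in `[CH2:4]=[C:5](C)C`. The varied group sits directly on an atom that receives a new bond, N7-C5. C5 is in turn joined to C4, the end of the other new bond. Does this exchange alter the barrier, and in which direction? Does N7-C5 come further by the transition state in one member than in the other, and what of C6-C4? How evenly do the two new bonds form, and where does each path end?

The barrier comes next. Energies are given in electronic energy at ωB97M-V/def2-TZVP//B3LYP-D3(BJ)/def2-SVP in the gas phase and a barrier is counted from the complex of the two partners, unless something else is named. In the calculation, going from the methyl member to the hydroxymethyl member lowers the barrier in electronic energy above the complex of the two partners at ωB97M-V/def2-TZVP//B3LYP-D3(BJ)/def2-SVP in the gas phase by 1.3 kcal/mol, from 8.4 kcal/mol to 7.1 kcal/mol.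

Now to each transition state. Bond orders are Wiberg bond orders in the IAO basis, at B3LYP-D3(BJ)/def2-SVP. In the optimised structures, the transition state is early in both members. The bond to examine is N7-C5, on the changed carbon, and then C6-C4, at the methylene end. The two members are about the same in the mean share of their change in bond order that the two forming bonds have made, the share of its change in bond order that C6-C4 has made and the share of its change in bond order that N7-C5 has made, all at the transition state.

The remaining measure at the saddle point is how evenly the two new bonds change. The synchronicity at the transition state of the hydroxymethyl member, 0.68, is smaller than that at the transition state of the methyl member, 0.76.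

Then comes the other end of the path, the two ring products. The reaction energy in electronic energy between the minima at the two ends of the path at ωB97M-V/def2-TZVP//B3LYP-D3(BJ)/def2-SVP in the gas phase for the hydroxymethyl member, -71.9 kcal/mol, is lower than that for the methyl member, -69.0 kcal/mol.

A second pair of barriers stands beside the first. The methyl member has a 5.2 kcal/mol barrier in electronic energy above the complex of the two partners at B3LYP-D3(BJ)/def2-SVP in the gas phase for the methyl member, and the hydroxymethyl member has a 4.2 kcal/mol barrier in electronic energy above the complex of the two partners at B3LYP-D3(BJ)/def2-SVP in the gas phase for the hydroxymethyl member.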